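On seeing `[CH:7](=[CH2:9])COc1c2c(ccc1)CCN(CC2)C.c1cc(ccc1F)[C:5]#[N+:4][O-:1]>>C1c2c(c(OC[C@@H:7]3[O:1][N:4]=[C:5]([CH2:9]3)c3ccc(cc3)F)ccc2)CCN(C)C1`, the forecaster thought of the two alkene carbons as unequal partners. The reaction is a cycloaddition of a nitrile oxide to a terminal alkene. The forecaster had the structures, the bonds that change, the method and the questions, and no number.

The substrate is a benzene ring fused to a seven-membered ring with a methylated nitrogen, and an allyl ether stands on the benzene ring next to the fusion. The alkene of that ether has C7, which bears the methylene group of the ether, and the terminal methylene C9. In the fluorophenyl nitrile oxide the atoms C5, N4 and O1 form a row, with the fluorophenyl ring on C5, a formal positive charge on N4 and a formal negative charge on O1. Two bonds form, C9-C5 and C7-O1. The product carries a new five-membered ring with the fluorophenyl group on it. In that ring C9-C7 is a single bond and C5-N4 a double bond.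

The forecaster reasoned that the terminal carbon C9 would be the easy one to reach. It thought the group on C7 would withdraw some electron density through the ether oxygen and stand in the way of O1. C7 should therefore be approached later and from farther off. The forecaster expected C9-C5 to be the shorter of the two forming bonds at the transition state, and it expected C7-O1 to be the longer.

On the energy, the forecaster reasoned that an unactivated alkene would get only modest help from orbital interactions. It expected the bending of the nitrile oxide at C5 and N4 to be the main cost of the transition state. It pictured the large substrate binding the polar nitrile oxide well through its aromatic ring and amine. In the gas phase that binding should be retained only in part at the transition state, since the nitrile oxide would have to move onto the alkene at the end of a flexible chain. The forecaster concluded that the lost binding would raise the barrier, and it committed to a figure on that reasoning.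

The source of both geometries and energies is OrbMol v2, a neural network potential. The potential approximates ωB97M-V/def2-TZVPD. A small network trained on related steps at the potential's target DFT level corrected both geometries and energies. The measure is gas-phase electronic energy, from the complex of both partners. The calculation assigns the step a barrier that comes to 20.0 kcal/mol. The blind guess of 14.0 kcal/mol for the barrier lies 6.0 kcal/mol under the calculated value. For the step as a whole it finds a -43.7 kcal/mol reaction energy between the minima at either end. Only one starting arrangement and conformer of the partners was followed.

Next come the bonds themselves. GFN2-xTB provided both the charges and the Wiberg bond orders. The two bonds that form appear with C9-C5 with a bond order of 0.26 at the saddle and C7-O1 with a bond order of 0.18. Alongside them the structure shows C9-C7 with a bond order of 1.70, C5-N4 with a bond order of 2.06 and N4-O1 with a bond order of 1.39. As for charge, the substrate has given up electron density at the saddle point, and the fluorophenyl nitrile oxide has taken up electron density at the transition state.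

Distances complete the account. For the new carbon-carbon bond, the optimised structures give C9-C5 at 1.51 Å at the product end and a C9-C5 distance of 2.18 Å in the transition state. The guess of 2.24 Å for C9-C5 is 0.06 Å longer than the calculated value. The carbon-oxygen bond has C7-O1 of length 1.44 Å at the end of the path and a C7-O1 distance of 2.30 Å in the transition structure. The guess of 2.43 Å for C7-O1 is 0.13 Å longer than the calculated value.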